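Looking at `O(C1=C([C@H](c2ccccc2)[NH+:9]([C@H]1c1ccccc1)[C@:4](OC(C)(C)C)(Oc1ccccc1)[O-:11])OC(N)=O)C(=O)N.c1cc[c:2]([nH:10]c1)=[O:5]>>O(C1[C@@H]([N:9]([C@@H](c2ccccc2)C=1OC(N)=O)[C@:4](Oc1ccccc1)([OH:11])OC(C)(C)C)c1ccccc1)C(=O)N.[OH:5][c:2]1cccc[n:10]1`, the forecaster pictured the pyridone as a shuttle working on both charged ends of the adduct. What happens here is a proton relay through 2-pyridone which converts a zwitterionic tetrahedral adduct into the neutral one. The forecaster expected N10 to give H10 to O11 while O5 would take H9 from N9, all within one cyclic array. The forecaster reasoned that adjacent charges would be very unstable in the gas phase, and that neutralising them should release much energy, even after paying for the tautomer change in the pyridone. Some cost should remain for compressing the array and moving two protons. The forecaster judged that a nearly flat surface for the protons would keep that cost down.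

The forecaster then weighed the two protons separately. O11 should be a strong base, although the three electronegative substituents on C4 should temper it. The forecaster reasoned that N9 would be unusually acidic because of its bond to a carbon bearing oxygen atoms. Both protons should therefore be mobile, and their motion should be concerted but asynchronous. The forecaster expected N10-H10 to be strongly polarised towards O11 in the reactant and well stretched at the transition state. N9-H9 should be stretched less, since O5 would become a good acceptor only as the pyridone loses H10.

The drawn structures themselves settle which bonds are involved: O11-H10 and H9-O5 form, while N9-H9 and N10-H10 break. What remains to be asked is how much energy the step involves and what the saddle point looks like. Both geometries and energies were computed with a neural network potential, OrbMol v2. Gas-phase electronic energy is meant, measured from the reactant-side minimum; at the start of the path the molecules form a single complex. The two sides of the step are separated by a reaction energy that comes to -2.2 kcal/mol between the two end minima, with the products still together as one complex. At this level, less energy is released between these minima than the forecaster expected. Between them stands a 6.3 kcal/mol barrier. The blind guess of 3.5 kcal/mol for the barrier turned out 2.8 kcal/mol too low. The barrier starts from one arrangement and conformer of the partners, and a lower one may exist.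

How far has each of the four bonds come at the transition state? GFN2-xTB gave the bond orders, of Wiberg's kind. The forming bonds show a bond order of 0.52 for O11-H10 in the transition state and a bond order of 0.20 for H9-O5. The breaking bonds carry a bond order of 0.69 for N9-H9 and a bond order of 0.34 for N10-H10. The same structure has a bond order of 1.13 for C4-O11 and a bond order of 1.39 for O5-C2.

The lengths give a second view of the same four bonds. For the two that form, the optimised saddle point has O11-H10 measuring 1.14 Å at the saddle point and H9-O5 at 1.49 Å at the saddle point. The product has an O11-H10 length of 0.99 Å in the path's last minimum and H9-O5 at 0.99 Å in the path's last minimum. For the two that break, the calculation records N9-H9 at 1.04 Å at the reactant end of the path and N10-H10 at 1.04 Å in the path's first minimum. The bond from the ring nitrogen of the adduct comes next, with N9-H9 at 1.10 Å at the saddle. The forecast of 1.22 Å for N9-H9 turned out 0.12 Å too long. The bond from the pyridone nitrogen appears as N10-H10 at 1.37 Å at the saddle. The forecast of 1.35 Å for N10-H10 proved 0.02 Å too short. The potential imitates ωB97M-V in def2-TZVPD. One shift fitted to DFT on similar steps lowered the energy of the saddle point by three tenths of a kcal/mol. The electronic energies hold no zero-point energy, and a hydrogen moves in this step.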